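The tert-butyl member is drawn as `CC(C)/[CH:8]=[S+:5]/[O-:9].CC(C)(C)[C:7]#[CH:3]>>CC(C)[C@H:8]1[S:5][O:9][CH:3]=[C:7]1C(C)(C)C`, and the 3-pyridyl member as `CC(C)/[CH:8]=[S+:5]/[O-:9].c1cncc([C:7]#[CH:3])c1>>CC(C)[C@H:8]1[S:5][O:9][CH:3]=[C:7]1c1cccnc1`. Taken from left to right as drawn, the one reaction is a 1,3-dipolar cycloaddition of a sulfine (a thiocarbonyl oxide) to an alkyne and so is the other. Both members start from the same sulfine, in which C8 carries an isopropyl group and a hydrogen and is double-bonded to S5, and S5 carries O9, with a formal positive charge on S5 and a formal negative charge on O9. Beside it on the left-hand side stands a terminal alkyne, with hydrogen on C3 and the varied group on C7. The right-hand side of each reaction is one molecule, built on a five-membered ring that runs C8, S5, O9, C3, C7 and closes back to C8. Two bonds are new there: C8-C7 and O9-C3. C8-S5 drops to a single bond, the triple bond C7-C3 appears as a double bond, and S5 and O9 carry no formal charge. The one group changed is the substituent on C7: a tert-butyl group in the tert-butyl member, and a 3-pyridyl group in the 3-pyridyl member. On the left-hand side this group stands on the alkyne carbon C7. On the right-hand side it stands on the ring carbon C7, the atom that holds the new bond to C8 and the double bond to C3. Which member has the lower, that is the more negative, reaction energy is said only for differences above 1.0 kcal/mol; gas phase and electronic energy are common to the four reaction energies; one definition serves both members: right-hand side less left-hand side, taken between the separate, relaxed molecules of the two sides; structures are not part of the comparison: reactants and products are those optimised at B3LYP-D3(BJ)/def2-SVP for both levels. At B3LYP-D3(BJ)/def2-SVP the tert-butyl member shows a reaction energy of -62.8 kcal/mol, the 3-pyridyl member one of -66.1 kcal/mol: the 3-pyridyl member is lower in reaction energy by 3.3 kcal/mol. The tert-butyl member has a reaction energy of -42.6 kcal/mol at B3LYP-D3(BJ)/def2-TZVP, the 3-pyridyl member one of -46.2 kcal/mol; the 3-pyridyl member's reaction energy is the lower of the two, by 3.6 kcal/mol. The difference, the 3-pyridyl member's reaction energy less the tert-butyl member's, is what a formal exchange would cost or give: the 3-pyridyl member's reaction forwards together with the tert-butyl member's backwards. The tert-butyl member's reaction energy shifts by +20.2 kcal/mol between B3LYP-D3(BJ)/def2-SVP and B3LYP-D3(BJ)/def2-TZVP; the 3-pyridyl member's shifts by +19.9 kcal/mol: the difference goes from -3.3 kcal/mol to -3.6 kcal/mol, a change of 0.3 kcal/mol. From 461 reactions of this class 566 pairs were formed and counted: the median shift of a reaction energy is 18.9 kcal/mol in size, the median change of a difference 0.6 kcal/mol; eight in ten differences change by 1.3 kcal/mol or less; of 435 pairs with a lower member at B3LYP-D3(BJ)/def2-SVP, that member is still the lower at B3LYP-D3(BJ)/def2-TZVP in 389, the other one in none, and the call is too close in 46; this pair is part of that count. If a further pair from the class is to be judged, the difference at B3LYP-D3(BJ)/def2-TZVP can be put equal to the one at B3LYP-D3(BJ)/def2-SVP, a rule that is off by 1.3 kcal/mol or less eight times out of ten; the lower member stays the lower in 389 of 435 pairs that can be ranked; single reaction energies are shifted at least twice as much, 18.9 kcal/mol against 0.6 kcal/mol in the median; the accuracy of either level is not what these counts test. This pair's own difference changes by 0.3 kcal/mol between the two settings, within the rule's 1.3 kcal/mol; the ranking is the same both times: the 3-pyridyl member lies lower at B3LYP-D3(BJ)/def2-SVP and at B3LYP-D3(BJ)/def2-TZVP.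

How often such an estimate holds was counted on some computed cases of the class; for further cases it may hold less often.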